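At the reactant end of the path stands `O=[C:6]1[CH:8]=[CH:4][C@H:2]1c1ccncc1`, a four-membered carbon ring that carries a carbonyl oxygen and a pyridine ring. Reading the labels round the ring, C6 holds the oxygen, C6 is bonded to C8, C8 is joined to C4 by the drawn double bond, C4 is bonded to C2, and C2 closes the ring back onto C6. C2 is also the carbon that bears the pyridine ring and one hydrogen. The step to be followed is `O=[C:6]1[CH:8]=[CH:4][C@H:2]1c1ccncc1>>O=[C:6]=[CH:8]/[CH:4]=[CH:2]\c1ccncc1`. As drawn, from left to right, this step is an electrocyclic ring opening of a cyclobutenone to a vinylketene.

On the right-hand side the ring is gone: the four carbons form an open chain, with the oxygen on C6 at one terminus and the pyridine ring on C2 at the other. Comparing the two sides, one bond breaks, C6-C2. As drawn, C6-C8 rises to a double bond, C4-C2 rises to a double bond, and C8-C4 drops to a single bond. The pyridine ring stays attached to C2 on both sides. The drawing fixes the connections at the two ends; how the changes are spaced along the path, and how high the barrier stands, are left open, and the discussion here concerns this one molecule on this one path.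

Throughout, energies are given in electronic energy at B3LYP-D3(BJ)/def2-SVP in the gas phase, unless something else is named, and a barrier is counted from the minimum at the reactant end of the path. Likewise, the bond orders are of Wiberg's kind, in the IAO basis and the charges are IAO charges.

The bond to look at is C6-C2. Once 4% of the stretch of the path in which the bonds change lies behind, the electronic energy at B3LYP-D3(BJ)/def2-SVP in the gas phase has come to 5.5 kcal/mol above the minimum at the reactant end of the path; C6-C2 measures 1.69 Å (bond order 0.81). How far along the stretch does C6-C2 reach the midpoint of its change? C6-C2 has made half of its change by 51% of the stretch of the path in which the bonds change. And where does the transition state lie? The transition state comes at 59% of that stretch. Judged by how far the bond changes have come, the transition state is late. How high is that saddle point? The climb to it comes out as a barrier of 23.6 kcal/mol at B3LYP-D3(BJ)/def2-SVP in the gas phase, in electronic energy, above the minimum at the reactant end of the path, and beside it stands a barrier of 27.7 kcal/mol at ωB97M-V/def2-TZVP//B3LYP-D3(BJ)/def2-SVP in the gas phase, in electronic energy, above the minimum at the reactant end of the path. The path runs in one stage.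

On the product side of the transition state, the bond to look at remains C6-C2. Once 74% of the stretch of the path in which the bonds change lies behind, the electronic energy at B3LYP-D3(BJ)/def2-SVP in the gas phase has come to 21.3 kcal/mol above the minimum at the reactant end of the path; C6-C2 measures 2.27 Å (bond order 0.24). The point at 74% of that stretch is not the path's end: its energy stands 28.7 kcal/mol above the minimum at the product end of the path. The step as a whole has a reaction energy of -7.4 kcal/mol at B3LYP-D3(BJ)/def2-SVP in the gas phase, in electronic energy, between the minima at the two ends of the path.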